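Faced with `O=[C:9]1[CH:3]=[C:7](c2ccccc2)[C@H:2]1C1CC1>>O=[C:9]=[CH:3]/[C:7](c1ccccc1)=[CH:2]/C1CC1`, the forecaster thought of a four-membered ring that should be ready to open.

What do the structures show? The ring as drawn has four members. C9 bears the carbonyl oxygen, C7 the phenyl group and C2 the cyclopropyl group. On the way to the product, C9-C2 breaks, C9-C3 rises to a double bond, C7-C2 rises to a double bond and C3-C7 drops to a single bond. As drawn, from left to right, this step is an electrocyclic ring opening of a cyclobutenone to a vinylketene.

How high should the barrier be? The forecaster reasoned that the loss of the four-membered ring and the conjugation of the product would keep the climb in check. The phenyl group on C7 was thought to lower the barrier somewhat by conjugating with the developing system. The forecaster argued that the carbonyl oxygen would accept electron density from the breaking bond. The cyclopropyl group on C2 was thought to help a little as the bond stretched. The forecaster concluded that the barrier should lie below that of unsubstituted cyclobutenone.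

How far should C9-C2 stretch, and what should the transition state look like? The forecaster reasoned that the bond would have to lengthen from a normal single bond before the ring could rotate open. It reasoned that the twist would be partly developed at the saddle point and that the new double bonds would still be unformed. The forecaster judged that the transition state would be central.

What sort of path connects the two structures? The calculation locates a transition state with a single imaginary frequency of 556i cm-1, and the path has a single stage.

How high is the climb? For the energies, the level is ωB97M-V/def2-TZVP//B3LYP-D3(BJ)/def2-SVP in the gas phase and the energies are given in electronic energy, unless something else is named; a barrier is counted from the minimum at the reactant end of the path. The calculation gives a barrier in electronic energy above the minimum at the reactant end of the path at ωB97M-V/def2-TZVP//B3LYP-D3(BJ)/def2-SVP in the gas phase that comes to 26.8 kcal/mol. The blind forecast of 28.0 kcal/mol for the barrier in electronic energy above the minimum at the reactant end of the path at ωB97M-V/def2-TZVP//B3LYP-D3(BJ)/def2-SVP in the gas phase was 1.2 kcal/mol too high, which counts as a hit. The two ends of the path are separated by a reaction energy of 2.5 kcal/mol in electronic energy between the minima at the two ends of the path at ωB97M-V/def2-TZVP//B3LYP-D3(BJ)/def2-SVP in the gas phase.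

How far does the breaking bond stretch? The optimised structures have C9-C2 at 1.57 Å at the reactant end of the path and C9-C2 at 2.10 Å at the transition state. The forecast of 2.10 Å for C9-C2 was exactly right, which counts as a hit.

What happens to the charges on the two ends of that bond? For the electrons, by bond order is meant the Wiberg bond order in the IAO basis, by charge the IAO charge, at B3LYP-D3(BJ)/def2-SVP. The two carbons start out with a charge of 0.37 e on C9 at the reactant end of the path and a charge of -0.16 e on C2. The saddle point has a charge of 0.38 e on C9 at the transition state and a charge of -0.21 e on C2.

How far have the changing bonds come? The optimised saddle point has C9-C2 with a bond order of 0.42. Beside it stand C9-C3 with a bond order of 1.35, C7-C2 with a bond order of 1.27 and C3-C7 with a bond order of 1.35. C9-C2 has made 56% of its change in bond order. The blind forecast that the transition state would be central holds: the transition state is central.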